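`c1co[c:6]([N+:7]#[C-:9])n1`

The forecaster pictured a swap on first sight of the structures: the ring carbon C6 would migrate from N7 to C9 in one shift. The reactant as drawn, `[C-:9]#[N+:7][c:6]1ncco1`, is an oxazole ring whose C6 lies between the ring oxygen and the ring nitrogen. C6 bears the isocyano group through N7, with a formal positive charge on N7 and a formal negative charge on C9. In the product, `[N:7]#[C:9][c:6]1ncco1`, the same ring carbon bears C9, and N7 stands at the end of the group. So C6-C9 forms and C6-N7 breaks in the same step.

What can be said of that step from the drawing alone? The forecaster reasoned that the unsaturated carbon C6 would tolerate a bridged arrangement better than an alkyl carbon. It argued that the pi system of the ring could interact with C9 in passing. That should leave the barrier somewhat below that of a plain alkyl isocyanide. The forecaster thought that a strong sigma bond, breaking with no other assistance, would keep the barrier from sinking further. The forecaster guessed a figure for that height.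

The forecaster expected C6 to stand at nearly equal distance from N7 and C9 at the saddle point. C6-N7 should be stretched well past a normal single bond, and C6-C9 should still be long. The forecaster assumed a strongly exothermic reaction, which would pull the transition state toward the reactant. It concluded that the rigid triangular geometry would force a nearly symmetric bridge and a central transition state.

Each of these claims needs testing, and the terms of the test come before any figure: what follows is electronic energy at M06-2X/def2-TZVP on geometries from B3LYP-D3(BJ)/def2-SVP in the gas phase wherever nothing else is named, with each barrier counted from the minimum at the reactant end of the path.

Does anything lie between the two ends? The path has a single stage. What separates those ends in energy? The calculation assigns the isomerisation a reaction energy of -17.5 kcal/mol in electronic energy between the minima at the two ends of the path at M06-2X/def2-TZVP//B3LYP-D3(BJ)/def2-SVP in the gas phase.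

Can a surrounding medium move the saddle point relative to the reactant? Two continuum treatments of each of two solvents address this. In one pair, going from the gas phase to a conductor-like polarizable continuum model of acetonitrile at B3LYP-D3(BJ)/def2-SVP, in electronic energy, moves the barrier, counted from the reactant at its lowest located minimum, by 0.5 kcal/mol, which counts as about the same, and going from the gas phase to the SMD (solvation model based on density) continuum model of acetonitrile at B3LYP-D3(BJ)/def2-SVP, in electronic energy, moves the barrier, counted from the reactant at its lowest located minimum, by 0.1 kcal/mol, which counts as about the same. In the other pair, going from the gas phase to a conductor-like polarizable continuum model of toluene at B3LYP-D3(BJ)/def2-SVP, in electronic energy, moves the barrier, counted from the reactant at its lowest located minimum, by 0.3 kcal/mol, which counts as about the same, and going from the gas phase to the SMD (solvation model based on density) continuum model of toluene at B3LYP-D3(BJ)/def2-SVP, in electronic energy, moves the barrier, counted from the reactant at its lowest located minimum, by 0.4 kcal/mol, which counts as about the same.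

How high, then, is the saddle point itself, and how much does the answer depend on the method? On the geometries optimised at B3LYP-D3(BJ)/def2-SVP, the saddle point's and those of the minima on both sides, the barrier in electronic energy above the minimum at the reactant end of the path in the gas phase comes to 40.1 kcal/mol at B3LYP-D3(BJ)/def2-SVP, 37.2 kcal/mol at B3LYP/6-31G(d), 36.1 kcal/mol at PBE0-D3(BJ)/def2-TZVP, 37.6 kcal/mol at ωB97X-D/6-311+G(d,p) and 37.5 kcal/mol at M06-2X/def2-TZVP. The blind forecast of 35.0 kcal/mol for the barrier in electronic energy above the minimum at the reactant end of the path at M06-2X/def2-TZVP//B3LYP-D3(BJ)/def2-SVP in the gas phase came out 2.5 kcal/mol too low.

The height settles nothing about the shape, so the distances come next. What of C6-C9, the new bond? The product end of the path carries a C6-C9 distance of 1.42 Å at the product end of the path, and the optimised saddle point carries a C6-C9 distance of 1.56 Å at the transition state. The forecast of 1.87 Å for C6-C9 came out 0.31 Å too long.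

And the bond that must go? The reactant end of the path carries a C6-N7 distance of 1.36 Å at the reactant end of the path, and the saddle point carries a C6-N7 distance of 1.77 Å at the transition state. For this distance, the forecast of 1.80 Å for C6-N7 came out 0.03 Å too long, which counts as a hit.

Distances alone leave the electronic side of the question open, and two further measures need defining: by bond order is meant the Wiberg bond order in the IAO basis, by charge the IAO charge, at B3LYP-D3(BJ)/def2-SVP.

Does charge move among the three reacting atoms on the way up? The calculation sets 0.37 e on C6 at the reactant end of the path beside 0.35 e on C6 at the transition state. The nitrogen has -0.11 e on N7 at the reactant end of the path beside -0.12 e on N7 at the transition state. The terminal carbon has -0.01 e on C9 at the reactant end of the path beside -0.02 e on C9 at the transition state.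

What bonding is present at the saddle point? The computed structure has a C6-C9 bond order of 0.77, a C6-N7 bond order of 0.42 and a C9-N7 bond order of 2.37.

One question remains: where along the path does this structure stand? C6-C9 stands at 71% of its change in bond order, and C6-N7 stands at 63% of its change in bond order. On average the two forming and breaking bonds stand at 67% of their change in bond order. The blind forecast that the transition state would be central does not hold: this is a late transition state.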